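Which groups sit on the reacting atoms of `O=[S:3]1(=O)[CH2:7][CH:1]=[CH:5][C@@H:9]1C1CC1`? S3 carries two oxygens and is bonded to two carbons, C7 and C9. C7 is a methylene carbon. C9 bears one hydrogen and a cyclopropyl group, and it is the one stereocentre drawn in the molecule. Between C7 and C9 lie C1 and C5, each with one hydrogen, joined by a double bond. The ring that holds the sulfur has five atoms.

What does the step make of this molecule? The reaction as drawn is `O=[S:3]1(=O)[CH2:7][CH:1]=[CH:5][C@@H:9]1C1CC1>>O=[S:3]=O.C1CC1/[CH:9]=[CH:5]/[CH:1]=[CH2:7]`. The step drawn here, read from left to right, is a cheletropic loss of sulfur dioxide from a 3-sulfolene to a diene.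

Which molecules stand on the product side? One is `O=[S:3]=O`, which holds S3 and its two oxygens. The other is `C1CC1/[CH:9]=[CH:5]/[CH:1]=[CH2:7]`, an open chain of four carbons in the order C7, C1, C5, C9. C7 is now a methylene end, and the cyclopropyl group stands on the far end, at C9. Across the double bond at C9, that group and C1 are drawn trans, and C9 is a stereocentre no longer.

Which bonds change? C7-S3 breaks and C9-S3 breaks. C7-C1 rises to a double bond, C5-C9 rises to a double bond, and C1-C5 drops to a single bond.

Each reaction energy is taken between the separate, relaxed molecules of the two sides; all energies are electronic energies in the gas phase; both levels are run on one set of geometries, from B3LYP-D3(BJ)/def2-SVP. At M06-2X/def2-TZVP this step's reaction energy is 14.8 kcal/mol; at ωB97M-V/def2-TZVP it is 15.8 kcal/mol; that is a shift of +1.0 kcal/mol. Over 493 counted steps of this class, the shift has a median of +0.8 kcal/mol, eight of ten from +0.4 kcal/mol to +1.5 kcal/mol; among those counted, this step lies inside that span. With a further step of this class in hand, the class's rule gives its reaction energy at ωB97M-V/def2-TZVP as the one at M06-2X/def2-TZVP plus 0.8 kcal/mol, give or take 0.7 kcal/mol, as far as that span reaches from the median; what the margin covers is the shift's spread among the counted steps, not the error of either level. For this step the rule yields 14.8 kcal/mol plus 0.8 kcal/mol, that is 15.6 kcal/mol, against 15.8 kcal/mol at ωB97M-V/def2-TZVP; the difference, 0.2 kcal/mol, is inside the margin.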